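The groups on the reacting atoms can be read straight from the drawing, `Clc1cccc([C:7]#[N+:9][O-:1])c1.COC(=O)[C:3]#[C:6]C(F)(F)F>>COC(=O)[c:3]1[c:7](-c2cccc(Cl)c2)[n:9][o:1][c:6]1C(F)(F)F`: an aryl ring sits on C7, an ester group on C3 and a trifluoromethyl group on C6, while N9 and O1 carry no group at all. The molecule on the left, `[O-:1][N+:9]#[C:7]c1cccc(Cl)c1`, holds a chain of three atoms, C7, N9 and O1, with a triple bond between C7 and N9, a formal plus charge on N9 and a formal minus charge on O1. The aryl ring on C7 is a phenyl ring with a chlorine atom at a meta position, two ring bonds away from the ring carbon that holds C7. The second molecule, `COC(=O)[C:3]#[C:6]C(F)(F)F`, is the alkyne: C3 and C6 are joined by a triple bond, and neither carries a hydrogen. C3 bears the methyl ester, attached through its carbonyl carbon. C6 bears the trifluoromethyl group, whose carbon, with its three fluorines, stands right next to C6. The product is `COC(=O)c1c(-c2cccc(Cl)c2)noc1C(F)(F)F`.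

The step drawn here, read from left to right, is a 1,3-dipolar cycloaddition of a nitrile oxide to an alkyne.

Two new bonds are made in this step, and each joins an end of the three-atom chain to an end of the alkyne. C7-C3 forms: the carbon with the aryl ring becomes bonded to the carbon with the ester group. O1-C6 forms: the oxygen becomes bonded to the carbon with the trifluoromethyl group. Nothing is drawn as breaking. In the product the atoms are linked in a ring in the order C3, C7, N9, O1, C6 and back to C3. N9 and O1 stay bonded to each other, the triple bonds C7-N9 and C3-C6 are drawn as ring bonds of the product, and the formal charges on N9 and O1 are gone. Each group stays on its carbon, and the ester group on C3 now stands between the aryl ring on C7 and the trifluoromethyl group on C6. At the saddle point the reacting atoms form a ring of five atoms. A path was followed from that saddle point down to both ends, the complex of the two partners on one side and the product on the other. How far have C7-C3 and O1-C6 come at the saddle point?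

Energies are electronic, at B3LYP-D3(BJ)/def2-SVP in the gas phase, counted from the complex of the two partners; how far a bond has come means the share made of its change in Wiberg bond order between the path's two ends. The barrier comes to 13.4 kcal/mol, the reaction energy to -73.7 kcal/mol. The saddle point in numbers: C7-C3 2.28 Å (bond order 0.23) and O1-C6 2.13 Å (bond order 0.26). The 118 steps of its class, computed alike, have a median of 18% for how far the two forming bonds have come at the saddle point, and eight of ten lie between 16% and 20%; here it is 20% on the mean: this step lies at the upper edge of that span, within a point of its end. Of these steps the half with a reaction energy of -76.2 kcal/mol or under has its saddle points at a median of 17%, the other half at 19%: in this class the bonds have come less far at the saddle points of the more downhill steps; this step is of the less downhill half. Three classes, computed alike and ordered by their median reaction energies, each with that median and, behind it, the median of how far the bonds have come at its saddle points: this step's class, 118 steps: -76.2 kcal/mol, 18%; a transfer of two hydrogens from an amine borane to a carbonyl group, 97 steps: -15.3 kcal/mol, 38%; a Nazarov cyclisation, 34 steps: -2.8 kcal/mol, 45%. A next step of this step's class has 2 points to allow for around the class's median: eight of ten or more of its steps keep within that; less far the more downhill that next step is.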